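`[cH:8]1[cH:3][n:4][n:5][cH:2][n:7]1.CC(C)(C)[CH:1]=[CH2:10]>>CC(C)(C)[C@H:1]1[C@@H:2]2[N:5]=[N:4][C@@H:3]([CH:8]=[N:7]2)[CH2:10]1`

`[cH:8]1[cH:3][n:4][n:5][cH:2][n:7]1.COC(=O)[CH:1]=[CH2:10]>>COC(=O)[C@@H:1]1[C@H:2]2[N:5]=[N:4][C@H:3]([CH:8]=[N:7]2)[CH2:10]1`

Taken from left to right as drawn, each of the two reactions is a Diels-Alder reaction of an azine with an alkene or allene.

The single change from one member to the other is the group on C1 of the alkene: a tert-butyl group in the tert-butyl member, a methoxycarbonyl group in the methoxycarbonyl member. Each left-hand side holds two molecules. One is this alkene, with its double bond C10-C1. The other is a six-membered ring of three carbon and three nitrogen atoms, identical in the two members, whose atoms run C8, C3, N4, N5, C2, N7 around the ring. Each right-hand side holds one molecule, in which C2 and C3 are linked by three bridges of two atoms each: N5 and N4, C1 and C10, N7 and C8. Two bonds are new there, C3-C10 and C2-C1. C10-C1 drops to a single bond. C3-N4, N5-C2, C8-C3 and C2-N7 each drop to a single bond, and N4-N5 and C8-N7 each rise to a double bond. The changed group is bonded directly to C1 on both sides of each reaction. C1 is itself an atom whose bonds change: it carries the alkene double bond on the left-hand side and the new bond C2-C1 on the right-hand side.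

Reactants and products keep the structures optimised at B3LYP-D3(BJ)/def2-SVP, where their harmonic frequencies are computed as well; what is compared throughout is the reaction energy at B3LYP-D3(BJ)/def2-SVP in the gas phase; one definition serves both members: right-hand side less left-hand side, taken between the separate, relaxed molecules of the two sides; two reaction energies within 1.0 kcal/mol of each other are too close to call; otherwise the more negative one is named as the lower; in the free energies the temperature is 298.15 K and each molecule is an ideal gas at 1 atm; a product that is one molecule has less free motion than the two reactants had, and only the free energy counts that loss of entropy. In electronic energy, -15.5 kcal/mol is computed as the reaction energy of the tert-butyl member, -15.9 kcal/mol as that of the methoxycarbonyl member; with a difference of 0.4 kcal/mol no lower member is named. In free energy the tert-butyl member shows a reaction energy of 3.1 kcal/mol, the methoxycarbonyl member one of 1.9 kcal/mol; the difference comes to 1.2 kcal/mol, and the lower value belongs to the methoxycarbonyl member. The difference, the methoxycarbonyl member's reaction energy less the tert-butyl member's, is what a formal exchange would cost or give: the methoxycarbonyl member's reaction forwards together with the tert-butyl member's backwards. The tert-butyl member's reaction energy shifts by +18.6 kcal/mol between electronic energy and free energy; the methoxycarbonyl member's shifts by +17.8 kcal/mol; with its sign, the difference is -0.4 kcal/mol before and -1.2 kcal/mol after the change, 0.8 kcal/mol apart. In this class, where 319 pairs of 277 reactions are counted, the median shift of a reaction energy is 18.9 kcal/mol in size, the median change of a difference 0.6 kcal/mol; eight in ten differences change by 1.1 kcal/mol or less; a lower member can be named in electronic energy in 233 pairs: in free energy the same member is lower in 213, the other in none, and the call is too close in 20; this pair was itself counted for the class. Given a further pair from this class, the difference in free energy can be put equal to the one in electronic energy, a rule that is off by 1.1 kcal/mol or less eight times out of ten; the ranking is kept in 213 of 233 ranked pairs; for a single reaction energy the median shift is 18.9 kcal/mol: at least twice a difference's 0.6 kcal/mol; the 1.1 kcal/mol reflects how the differences scatter, not how accurate the harmonic treatment is. In this pair the difference changes by 0.8 kcal/mol, within the rule's 1.1 kcal/mol; no ranking can be given in electronic energy; in free energy the methoxycarbonyl member is the lower.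

How often such an estimate holds was counted on some computed cases of the class; for further cases it may hold less often.

The electronic reaction energies are better taken from ωB97M-V/def2-TZVP, which on the same geometries gives -18.6 kcal/mol for the tert-butyl member and -19.3 kcal/mol for the methoxycarbonyl member. In free energy that makes -1.5 kcal/mol for the methoxycarbonyl member, too near zero to call uphill or downhill.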